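For the reaction `Cl[C:5](=[CH2:8])[CH:3]=[O:9].C1[CH:6]=[CH:1]1>>Cl[C:5]1=[CH:3][O:9][C@H:1]2C[C@H:6]2[CH2:8]1`, which bonds change between which atoms, and how high is the barrier of this step?

In the heterodiene `[CH2:8]=[C:5](Cl)[CH:3]=[O:9]`, the chlorine sits on C5, an inner atom of the four-atom chain C8, C5, C3, O9. C5 is double-bonded to the methylene end C8 and single-bonded to the aldehyde carbon C3, which bears one hydrogen and is double-bonded to O9. In the alkene `[CH:1]1=[CH:6]C1`, C1 and C6 are joined by the double bond, each bears one hydrogen, and a methylene carbon with no label closes the three-membered ring. The chain therefore has an unsubstituted methylene carbon at one end and the oxygen at the other, and the chlorine stands on the atom next to that methylene end.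

As drawn, from left to right, this step is a hetero-Diels-Alder reaction of a heterodiene with an alkene.

The two ends of the chain bond to the two alkene carbons: C8-C6 forms and O9-C1 forms. Within the heterodiene, C8-C5 drops to a single bond, C3-O9 drops to a single bond, and C5-C3 rises to a double bond. Within the alkene, C6-C1 drops to a single bond. The transition state holds the reacting atoms in a ring of six atoms, and its shape is exo.

The product has a new six-membered ring with one oxygen in it, fused along C1-C6 to the three-membered ring, which stays closed through its methylene carbon. C5 keeps the chlorine, C3 now bears O9 by a single bond, and C1 and C6 are stereocentres as drawn, C1 bearing O9 and C6 bearing C8.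

Barriers from the separated molecules, in electronic energy, in the gas phase, on geometries optimised at B3LYP-D3(BJ)/def2-SVP.

The barrier of this step: 8.3 kcal/mol at B3LYP-D3(BJ)/def2-SVP; 10.8 kcal/mol at B3LYP-D3(BJ)/def2-TZVP; the move, +2.5 kcal/mol.

Of its class 153 steps are computed alike: for them that move has a median of +3.8 kcal/mol, and eight of ten lie between +3.0 kcal/mol and +4.5 kcal/mol: this step lies under the lower end of that span.

The barrier at B3LYP-D3(BJ)/def2-SVP with the class's median added came within 0.8 kcal/mol of the barrier at B3LYP-D3(BJ)/def2-TZVP in eight of ten or more of these steps: allow for as much on a next step of the class.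

On this step itself 8.3 kcal/mol with the median added gives 12.1 kcal/mol, 1.3 kcal/mol from the 10.8 kcal/mol at B3LYP-D3(BJ)/def2-TZVP: outside that allowance; without the median added the miss is 2.5 kcal/mol; this step is one of the 153 steps counted.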